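Let us start with what the forecaster had on the board: the two sides of the reaction, the bonds that change, the level and the medium. It had no number from the calculation, and it had no picture of the path between the two sides. Here is the step as drawn: `COC(=O)[C:9]1=[C:10](c2c(F)c(F)c(F)c(F)c2F)[N:8](C)[C:3](=[O:5])[C:1]1=[O:7]>>COC(=O)[C:9](/[C:10](c1c(F)c(F)c(F)c(F)c1F)=[N:8]/C)=[C:1]=[O:7].[C-:3]#[O+:5]`. The step drawn here, read from left to right, is a loss of carbon monoxide from a pyrrole-2,3-dione to an imidoylketene.

We read the left side slowly, the way the forecaster had to. The reactant is a five-membered ring. Walking round it, we meet C1, C3, N8, C10 and C9, and then we are back at C1. C1 carries O7 and C3 carries O5, both as carbonyl groups, so the two carbonyl carbons are neighbours. N8 carries a methyl group, C10 carries the pentafluorophenyl group, and C9 carries the methyl ester group. C9 and C10 share the double bond of the ring.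

On the right we find two molecules. C3 and O5 stand alone as carbon monoxide, so N8-C3 and C3-C1 both break. C1 keeps O7 and becomes the middle carbon of the ketene. C1-C9 rises to a double bond, N8-C10 rises to a double bond, C3-O5 rises to a triple bond, and C9-C10 drops to a single bond.

Now let us follow the forecaster, with the numbers still covered. The forecaster thought of C3-C1 as an inherently weak single bond between two electron-poor carbonyl carbons. It expected that bond to stretch furthest and to be close to severed at the transition state. The forecaster pictured N8-C3 as an amide bond with lone-pair donation from nitrogen into the carbonyl. It reasoned that this bond should resist and should be only moderately lengthened at that point. The forecaster guessed a length for each of the two. The forecaster argued that a barrier should be paid for two broken bonds and that the ketene plus free carbon monoxide should lie electronically above the ring. The forecaster concluded that such an uphill step should have a late transition state.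

Now we uncover the calculation. Barriers are counted from the reactant at its lowest located minimum; unless something else is named they are given in electronic energy, in the gas phase, at ωB97M-V/def2-TZVP//B3LYP-D3(BJ)/def2-SVP. How high is the climb out of the ring? The calculation gives a 41.0 kcal/mol barrier in electronic energy above the reactant at its lowest located minimum at ωB97M-V/def2-TZVP//B3LYP-D3(BJ)/def2-SVP in the gas phase. The blind forecast of 38.0 kcal/mol for the barrier in electronic energy above the reactant at its lowest located minimum at ωB97M-V/def2-TZVP//B3LYP-D3(BJ)/def2-SVP in the gas phase came out 3.0 kcal/mol too low. For the whole step we write beside it a reaction energy of 26.2 kcal/mol in electronic energy between the separate, relaxed molecules of the two sides at ωB97M-V/def2-TZVP//B3LYP-D3(BJ)/def2-SVP in the gas phase.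

What lies between the two ends? Following the route from the ring to the ketene, the path has a single stage.

Next we put a ruler on the two bonds that break. The ring starts with N8-C3 measuring 1.40 Å at the reactant end of the path, and the route then reaches N8-C3 measuring 2.10 Å at the transition state. The forecast of 1.65 Å for N8-C3 came out 0.45 Å too short. On the other side of C3, we start from C3-C1 measuring 1.57 Å at the reactant end of the path and arrive at C3-C1 measuring 2.24 Å at the transition state. The forecast of 2.05 Å for C3-C1 came out 0.19 Å too short.

Lengths are one ruler, and we want a second one for the electrons. The bond orders are of Wiberg's kind, in the IAO basis and the charges are IAO charges, at B3LYP-D3(BJ)/def2-SVP. Read that way, the bond order of N8-C3 at the transition state, 0.30, and that of C3-C1, 0.26, are about the same. What about the bonds of the fragment that stays behind? There we read N8-C10 with a bond order of 1.72 at the transition state, C1-C9 with a bond order of 1.40 and C9-C10 with a bond order of 1.10. At the two oxygens we read C1-O7 with a bond order of 2.04 and C3-O5 with a bond order of 2.34.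

The atoms around the departing carbon deserve a look as well. For the departing carbon itself we set C3 with a charge of 0.38 e at the reactant end of the path beside C3 with a charge of 0.19 e at the transition state. For the nitrogen we compare N8 with a charge of -0.14 e at the reactant end of the path with N8 with a charge of -0.21 e at the transition state. For the ketene carbon we compare C1 with a charge of 0.31 e at the reactant end of the path with C1 with a charge of 0.46 e at the transition state.

One question remains on the board: where on the route does the transition state stand? N8-C3 has made 73% of its change in bond order, and C3-C1 has made 70% of its change in bond order. On average the two breaking bonds stand at 72% of their change in bond order. The pair carries a synchronicity of 0.98 at the transition state. The blind forecast that the transition state would be late holds: this is a late transition state.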